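The reactant side as drawn is a cyclopentadiene ring attached through its one saturated carbon to a benzene ring that also bears a methoxy group, meta to the point of attachment. The labelled reaction is `COc1cccc([C@@H:5]2[CH:7]=[CH:6][CH:9]=[CH:3]2)c1>>COc1cccc([C:5]2=[CH:7][CH:6]=[CH:9][CH2:3]2)c1`. That saturated ring carbon holds a single hydrogen, and the product carries this hydrogen on the neighbouring ring carbon: H5-C5 breaks and H5-C3 forms, and the two double bonds are redrawn.

Reactant end of the path, transition state, product end: in that order, the named atoms' IAO charges, at B3LYP-D3(BJ)/def2-SVP, in e: H5 0.15, 0.26, 0.15; C5 -0.11, -0.06, 0.00; C7 -0.14, -0.20, -0.15; C6 -0.15, -0.16, -0.15; C9 -0.15, -0.20, -0.14; C3 -0.14, -0.19, -0.25. H5 is the hydrogen that leaves the aryl-bearing ring carbon for the adjacent ring carbon, and H5 is more positive at the transition state than at either end of the path: by 0.11 e than at the reactant end, by 0.11 e than at the product end. Summed without regard to sign, the charge on the named atoms is larger at the transition state than at either end of the path.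

Once more in the order reactant end of the path, transition state, product end, the bonds that change have these Wiberg orders (IAO basis, at B3LYP-D3(BJ)/def2-SVP): H5-C3 0.01, 0.40, 0.92; H5-C5 0.90, 0.46, 0.00; C5-C7 1.01, 1.29, 1.69; C6-C9 1.12, 1.42, 1.79; C7-C6 1.82, 1.50, 1.15; C9-C3 1.82, 1.41, 1.04. H5-C5 and H5-C3 share the migrating hydrogen, and the two carbon atoms at their other ends are themselves joined directly in the five-membered ring. A synchronicity of 1 would mean that the bonds that form or break (H5-C3 and H5-C5) have all gone through the same share of their change in bond order at the transition state; it is 0.94, and the bonds that only change their order are not counted in it. For this transfer of H5 between adjacent carbons of the cyclopentadiene ring, with the methoxyphenyl group remaining on C5 throughout, the calculation gives a barrier in electronic energy above the reactant at its lowest located minimum at ωB97M-V/def2-TZVP//B3LYP-D3(BJ)/def2-SVP in the gas phase that comes to 24.4 kcal/mol.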